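`C=C[N:7]=[N+:1]=[N-:2].C[C:4]#[C:5]c1ccccn1`

The question is how high the barrier of the step below comes out at each of three levels of theory, and how far the values differ from level to level.

The azide chain runs N7, N1, N2. N7 carries a vinyl group, N1 is the central nitrogen with the formal positive charge, and N2 is the free end with the formal negative charge. In the alkyne, C4 carries a methyl group and C5 carries a pyridine ring, attached through the ring carbon next to the ring nitrogen. The reaction as drawn is `C=C[N:7]=[N+:1]=[N-:2].C[C:4]#[C:5]c1ccccn1>>C=C[n:7]1[n:1][n:2][c:5](-c2ccccn2)[c:4]1C`. As drawn, from left to right, this step is a 1,3-dipolar cycloaddition of an azide to an alkyne.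

Two bonds form, N7-C4 and N2-C5. So the nitrogen with the vinyl group joins the carbon with the methyl group, and the free end of the azide joins the carbon with the pyridine ring. The product holds a five-membered ring of N7, N1, N2, C5 and C4, and each substituent stays on its atom.

The saddle point, where the reacting atoms form a ring of five atoms, and the minima on both sides were optimised at B3LYP-D3(BJ)/def2-SVP. The levels B3LYP-D3(BJ)/6-31G(d) and PBE0-D3(BJ)/def2-TZVP are single points on those structures. Two questions stand open. How high is the barrier at each level? And what reaction energy does each level assign to the step?

Energies are given in electronic energy at B3LYP-D3(BJ)/def2-SVP in the gas phase and a barrier is counted from the separated molecules, unless something else is named. At the level of the geometry, the step has a 15.1 kcal/mol barrier above the separated molecules, in electronic energy at B3LYP-D3(BJ)/def2-SVP in the gas phase. The first single point changes the basis set and puts the step at a 14.3 kcal/mol barrier above the separated molecules, in electronic energy at B3LYP-D3(BJ)/6-31G(d)//B3LYP-D3(BJ)/def2-SVP in the gas phase. The second changes functional and basis set and arrives at an 18.9 kcal/mol barrier above the separated molecules, in electronic energy at PBE0-D3(BJ)/def2-TZVP//B3LYP-D3(BJ)/def2-SVP in the gas phase.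

Now the two sides of the reaction. The level of the geometry yields a reaction energy that comes to -76.0 kcal/mol between the separate, relaxed molecules of the two sides, in electronic energy at B3LYP-D3(BJ)/def2-SVP in the gas phase. The first single point yields a reaction energy that comes to -76.8 kcal/mol between the separate, relaxed molecules of the two sides, in electronic energy at B3LYP-D3(BJ)/6-31G(d)//B3LYP-D3(BJ)/def2-SVP in the gas phase. The second yields a reaction energy that comes to -77.8 kcal/mol between the separate, relaxed molecules of the two sides, in electronic energy at PBE0-D3(BJ)/def2-TZVP//B3LYP-D3(BJ)/def2-SVP in the gas phase.

How far is each single-point barrier from the barrier at the level of the geometry? Take the levels in the order used above. Going from B3LYP-D3(BJ)/def2-SVP to B3LYP-D3(BJ)/6-31G(d)//B3LYP-D3(BJ)/def2-SVP, in electronic energy in the gas phase, moves the barrier, counted from the separated molecules, by 0.8 kcal/mol: the two values count as about the same. For the second single point, going from B3LYP-D3(BJ)/def2-SVP to PBE0-D3(BJ)/def2-TZVP//B3LYP-D3(BJ)/def2-SVP, in electronic energy in the gas phase, raises the barrier, counted from the separated molecules, by 3.8 kcal/mol.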